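Start with what sits on the reacting atoms in `C/[N+:6]([CH2-:7])=[CH:8]/C.CCOC[C:9]#[CH:2]>>CCOC[C:9]1=[CH:2][CH2:7][N:6](C)[C@@H:8]1C`. On the left, N6 carries a methyl group and a formal plus charge. C7 is a methylene end with a formal minus charge, and N6 is its one heavy neighbour. C8 is joined to N6 by a double bond as drawn, and it bears one methyl group and one hydrogen. On the alkyne, C2 is the terminal carbon and holds a hydrogen. C9 is its inner partner and bears the ethoxymethyl group, a methylene joined to the ether oxygen. The end of the left partner with the methyl group, C8, meets the end of the alkyne with the ethoxymethyl group, C9, and the two ends with hydrogens alone, C7 and C2, meet each other.

As drawn, from left to right, this step is a 1,3-dipolar cycloaddition of an azomethine ylide to an alkyne.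

As drawn, two bonds form: C8-C9 and C7-C2. They close a ring of five atoms: C9, C2, C7, N6 and C8. Inside that ring, C8-N6 drops to a single bond, and the methyl group on N6 stays on it. C9-C2 is a triple bond in the alkyne and a double bond in the ring. C8 is a stereocentre in the product as drawn.

Two conventions for what comes next. Unless something else is named, barriers are counted from the complex of the two partners and given in electronic energy, in the gas phase, at B3LYP-D3(BJ)/def2-SVP. The charges are IAO charges and the bond orders are of Wiberg's kind, in the IAO basis.

Along the path the bonds change in one stage. Where on that path does the top of the climb lie? The transition state is reached at 25% of the stretch of the path in which the bonds change. By the forming bonds, is that point early or late? Early or late is judged here by the bond orders: on average the two forming bonds have come 19% of their way at the transition state (early under 40%, late over 60%), which makes it early; the place on the way, in per cent of the stretch, is a second measure. How high is the climb from the complex? In the calculation, the climb is a barrier that comes to 3.4 kcal/mol in electronic energy above the complex of the two partners at B3LYP-D3(BJ)/def2-SVP in the gas phase. Beside it stands a barrier that comes to 4.7 kcal/mol in electronic energy above the complex of the two partners at ωB97M-V/def2-TZVP//B3LYP-D3(BJ)/def2-SVP in the gas phase.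

Now look at C8 with C9 and C7 with C2: 50% into the stretch of the path in which the bonds change, the electronic energy at B3LYP-D3(BJ)/def2-SVP in the gas phase stands at 4.3 kcal/mol below the complex of the two partners; C8-C9 is 2.23 Å long (bond order 0.48), C7-C2 is 2.14 Å long (0.57). The methyl group on C8 and the ethoxymethyl group on C9 stay where they are drawn throughout, and C2 keeps its hydrogen as well.

Then look at C8 with C9 and C7 with C2 once more: 98% into that stretch the energy stands at -59.2 kcal/mol; C8-C9 is 1.62 Å long (bond order 0.93), C7-C2 is 1.58 Å long (0.98).

The path goes on beyond the point at 98% of that stretch: the energy there is still 19.3 kcal/mol above the minimum at the product end of the path. Across the step the calculation finds a reaction energy of -78.5 kcal/mol in electronic energy between the minima at the two ends of the path at B3LYP-D3(BJ)/def2-SVP in the gas phase.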